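`C/[CH:3]=[CH:1]/[CH:9]=[CH2:8].CC(=O)OC[CH:6]=[O:7]`

Notes on this one. Start from the drawing: a methyl group sits on C3 at one end of the diene, C8 at the other end is a bare methylene, and the aldehyde carbon C6, double-bonded to O7, carries an acetoxymethyl group. The step as drawn is `C/[CH:3]=[CH:1]/[CH:9]=[CH2:8].CC(=O)OC[CH:6]=[O:7]>>CC(=O)OC[C@H:6]1[CH2:8][CH:9]=[CH:1][C@H:3](C)[O:7]1`. As drawn, from left to right, this step is a hetero-Diels-Alder reaction of a diene with a heterodienophile. Two new bonds form, C8-C6 and C3-O7. C6-O7 drops to a single bond, C8-C9 and C1-C3 drop to single bonds, and C9-C1 rises to a double bond. The drawn product has a six-membered ring with one oxygen in it.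

From these structures alone, how hard should this be? The forecaster reasoned that the carbonyl pi bond was strong. It reasoned that the acetoxymethyl group would raise the electrophilicity of the carbonyl only somewhat. It assumed that no Lewis acid was there to polarize the oxygen. The forecaster concluded that a simple alkyl diene and an unactivated aldehyde would face a hard climb. The forecaster thought that turning two pi bonds into two sigma bonds should release energy. It expected less release than in an all-carbon ring closure, because the carbonyl pi bond given up would be strong and the new carbon-oxygen sigma bond would compensate only moderately.

Now to put a number on the climb: unless something else is named, an energy here is an electronic energy at ωB97M-V/def2-TZVP on geometries from B3LYP-D3(BJ)/def2-SVP in the gas phase and a barrier is counted from the separated molecules. This step's numbers are for its exo transition state. The saddle point of this step has a 22.6 kcal/mol barrier above the separated molecules, in electronic energy at ωB97M-V/def2-TZVP//B3LYP-D3(BJ)/def2-SVP in the gas phase. The blind forecast of 27.0 kcal/mol for the barrier in electronic energy above the separated molecules at ωB97M-V/def2-TZVP//B3LYP-D3(BJ)/def2-SVP in the gas phase was 4.4 kcal/mol too high.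

Where does the count start? The two partners also form a complex, and the minimum at the reactant end of the path is a starting point of its own. Same saddle point, other zero, and the calculation brings a 24.9 kcal/mol barrier above the complex of the two partners, in electronic energy at ωB97M-V/def2-TZVP//B3LYP-D3(BJ)/def2-SVP in the gas phase. Counted from the complex of the two partners the barrier in electronic energy at B3LYP-D3(BJ)/def2-SVP in the gas phase is 4.3 kcal/mol higher than counted from the separated molecules. Keep basis-set superposition in mind: with a double-zeta basis, partners that sit close use each other's basis functions, so the complex and the saddle point both come out a few kcal/mol too low relative to the separated molecules.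

Next question: what happens when the geometries stay put and only the energy method changes? The barrier in electronic energy above the separated molecules in the gas phase, always with the saddle point and the minima on both sides as optimised at B3LYP-D3(BJ)/def2-SVP, comes to 16.9 kcal/mol at B3LYP-D3(BJ)/def2-SVP, 16.1 kcal/mol at B3LYP-D3(BJ)/6-31G(d), 20.5 kcal/mol at B3LYP-D3(BJ)/def2-TZVP, 17.9 kcal/mol at PBE0-D3(BJ)/def2-TZVP and 22.6 kcal/mol at ωB97M-V/def2-TZVP. For the same functional with another basis, set against B3LYP-D3(BJ)/def2-SVP, B3LYP-D3(BJ)/6-31G(d)//B3LYP-D3(BJ)/def2-SVP moves the barrier, counted from the separated molecules, by 0.8 kcal/mol: the two values count as about the same; both barriers are in electronic energy in the gas phase. The second basis comes out like this: set against B3LYP-D3(BJ)/def2-SVP, B3LYP-D3(BJ)/def2-TZVP//B3LYP-D3(BJ)/def2-SVP raises the barrier, counted from the separated molecules, by 3.6 kcal/mol; both barriers are in electronic energy in the gas phase. With the functional changed as well, set against B3LYP-D3(BJ)/def2-SVP, PBE0-D3(BJ)/def2-TZVP//B3LYP-D3(BJ)/def2-SVP moves the barrier, counted from the separated molecules, by 1.0 kcal/mol: the two values count as about the same; both barriers are in electronic energy in the gas phase.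

Two solvents, two models each, come last. The barrier, counted from the separated molecules, rises by 1.1 kcal/mol on the way from the gas phase into a conductor-like polarizable continuum model of toluene, at B3LYP-D3(BJ)/def2-SVP, in electronic energy, and the barrier, counted from the separated molecules, rises by 1.3 kcal/mol on the way from the gas phase into the SMD (solvation model based on density) continuum model of toluene, at B3LYP-D3(BJ)/def2-SVP, in electronic energy. For the second solvent, the barrier, counted from the separated molecules, rises by 2.1 kcal/mol on the way from the gas phase into a conductor-like polarizable continuum model of acetonitrile, at B3LYP-D3(BJ)/def2-SVP, in electronic energy, and the barrier, counted from the separated molecules, rises by 2.2 kcal/mol on the way from the gas phase into the SMD (solvation model based on density) continuum model of acetonitrile, at B3LYP-D3(BJ)/def2-SVP, in electronic energy.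

That leaves where the step leads. The path shows a reaction energy of -26.1 kcal/mol between the minima at the two ends of the path, in electronic energy at ωB97M-V/def2-TZVP//B3LYP-D3(BJ)/def2-SVP in the gas phase. The geometry's level shows a reaction energy of -23.3 kcal/mol between the minima at the two ends of the path, in electronic energy at B3LYP-D3(BJ)/def2-SVP in the gas phase. The two sides show a reaction energy of -29.0 kcal/mol between the separate, relaxed molecules of the two sides, in electronic energy at ωB97M-V/def2-TZVP//B3LYP-D3(BJ)/def2-SVP in the gas phase. The blind forecast of -17.0 kcal/mol for the reaction energy in electronic energy between the separate, relaxed molecules of the two sides at ωB97M-V/def2-TZVP//B3LYP-D3(BJ)/def2-SVP in the gas phase was 12.0 kcal/mol too high.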